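Notes for later, the 2-furyl member and then the hydrogen member: `O=c1o[cH:6][cH:3][cH:9][c:5]1C(F)(F)F.c1coc([C:7]#[CH:2])c1>>O=C1O[C@H:6]2[CH:3]=[CH:9][C@:5]1(C(F)(F)F)[C:7](c1ccco1)=[CH:2]2` and `O=c1o[cH:6][cH:3][cH:9][c:5]1C(F)(F)F.[CH:7]#[CH:2]>>O=C1O[C@H:6]2[CH:3]=[CH:9][C@:5]1(C(F)(F)F)[CH:7]=[CH:2]2`.

One class holds both reactions shown: taken from left to right as drawn, either one is a Diels-Alder reaction of a 2-pyrone with an alkyne.

Same in both members: the pyrone on the left-hand side, a six-membered ring made of the ring oxygen, the carbonyl carbon, C5, C9, C3 and C6, with the trifluoromethyl group on C5 and the ring oxygen on C6. Beside it stands an alkyne, C7 triple-bonded to C2, with a hydrogen on C2 in both members. The right-hand side of each member is one molecule. Two bonds form, C5-C7 and C6-C2, and they close a new six-membered carbon ring: C5, C7, C2, C6, C3, C9. The ring oxygen and the carbonyl carbon span C5 and C6 as a bridge. C7-C2 is a triple bond on the left-hand side and a double bond on the right-hand side. C5-C9 drops to a single bond, C3-C6 drops to a single bond, and C9-C3 rises to a double bond. No pair of bonded atoms comes apart. The one group that changes is the one on C7: a furan ring, joined through the carbon next to its oxygen, in the 2-furyl member, and a hydrogen in the hydrogen member. On both sides it sits directly on C7, an atom whose bonds change. On the right-hand side that puts it next to C5 and C2.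

One definition serves both members: right-hand side less left-hand side, taken between the separate, relaxed molecules of the two sides; the same structures, optimised at B3LYP-D3(BJ)/def2-SVP, are used for both kinds of energy, and the harmonic frequencies come from that level; lower means further towards the negative; at 1.0 kcal/mol or less apart, two reaction energies are too close to call; what is compared throughout is the reaction energy at B3LYP-D3(BJ)/def2-SVP in the gas phase; free energy is meant at 298.15 K, with each molecule as an ideal gas at 1 atm; two molecules end as one in both reactions: translation and rotation are given up for vibration, a loss of entropy that the free energy counts and the electronic energy does not.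

For the reaction energy in electronic energy the calculation returns -35.5 kcal/mol for the 2-furyl member and -38.8 kcal/mol for the hydrogen member; the two differ by 3.3 kcal/mol, with the hydrogen member the lower.

In free energy the reaction energy of the 2-furyl member is -17.0 kcal/mol and that of the hydrogen member -22.6 kcal/mol: a difference of 5.6 kcal/mol, and the hydrogen member lies lower.

The hydrogen member's reaction energy less the 2-furyl member's equals the energy of an exchange on paper, in which the hydrogen member's reaction runs forwards and the 2-furyl member's backwards.

As the kind of energy changes, the 2-furyl member's reaction energy shifts by +18.5 kcal/mol, the hydrogen member's by +16.2 kcal/mol; the difference was -3.3 kcal/mol and becomes -5.6 kcal/mol: a change of 2.3 kcal/mol.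

From 315 reactions of this class 533 pairs were formed and counted: the median sizes are 17.9 kcal/mol for the shift of a reaction energy and 0.6 kcal/mol for the change of a difference; in eight pairs out of ten the change stays at 1.9 kcal/mol or less; 414 pairs can be ranked in electronic energy, and in free energy the ranking is unchanged in 359, reversed in 2 and lost, as too close, in 53; that count includes this pair.

If the pair is a new one of this class, the difference in electronic energy is kept as the estimate in free energy, with 1.9 kcal/mol either way covering eight cases out of ten; the lower member stays the lower in 359 of 414 pairs that can be ranked; for a single reaction energy the median shift is 17.9 kcal/mol, two times the difference's 0.6 kcal/mol or more; agreement between the two settings is counted; the accuracy of the harmonic treatment is a separate matter.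

In this pair the difference changes by 2.3 kcal/mol, outside the rule's 1.9 kcal/mol; in electronic energy as in free energy, the lower reaction energy belongs to the hydrogen member.

How often such an estimate holds was counted on some computed cases of the class; for further cases it may hold less often.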